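`C[B:3](C)[O:7][CH:2]=[CH2:6].FC[CH:1]=[O:4]`

What happens at C6-C1, B3-O4 and O7-B3 in this step: `C[B:3](C)[O:7][CH:2]=[CH2:6].FC[CH:1]=[O:4]>>C[B:3](C)[O:4][C@@H:1](CF)[CH2:6][CH:2]=[O:7]`?

The step drawn here, read from left to right, is an aldol addition of a boron enolate to an aldehyde over a ring of six in which boron passes from the enolate's oxygen to the aldehyde's.

Take the three drawn changes one at a time. C6-C1 is a new carbon-carbon bond, between the methylene end of the enolate and the carbonyl carbon of the aldehyde. B3-O4 is a new bond too, and it joins boron to the oxygen of the aldehyde. O7-B3 breaks, and O7 then has carbon as its one neighbour.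

On the left stand two molecules. In the enolate `[CH2:6]=[CH:2][O:7][B:3](C)C`, C6 is doubly bonded to C2, and C2 carries one hydrogen and O7; B3, on O7, bears two methyl groups. In the aldehyde `[O:4]=[CH:1]CF`, C1 is doubly bonded to O4 and carries one hydrogen and a fluoromethyl group.

On the right stands one molecule, `C[B:3](C)[O:4][C@@H:1](CF)[CH2:6][CH:2]=[O:7]`. C2-O7 rises to a double bond, and C2 is now an aldehyde carbon with one hydrogen. C6-C2 drops to a single bond, and C6 is a methylene link between C1 and C2. O4-C1 drops to a single bond. C1 is drawn as a stereocentre in one configuration, with hydrogen, the fluoromethyl group, C6 and O4 around it.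

A reaction energy is the difference between the separate, relaxed molecules of the two sides; the two levels differ in how the energy is computed, not in the structures: the geometries are those of B3LYP-D3(BJ)/def2-SVP; electronic energies in the gas phase are used throughout.

For this step the calculation gives a reaction energy of -29.4 kcal/mol at M06-2X/def2-TZVP and of -30.1 kcal/mol at ωB97M-V/def2-TZVP: a shift of -0.7 kcal/mol.

For this class (54 counted steps), shifts run from -1.0 kcal/mol to -0.2 kcal/mol in eight cases of ten, with a median of -0.7 kcal/mol; this step is among those counted and lies inside that span.

As to a further step of the class, take 0.7 kcal/mol off the value at M06-2X/def2-TZVP, and the result estimates that step's reaction energy at ωB97M-V/def2-TZVP, give or take 0.5 kcal/mol, that span's farthest reach from its median; it is the shift's spread that the margin measures: how near either level comes to the true value is another matter.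

Worked on this step, -29.4 kcal/mol less 0.7 kcal/mol makes -30.1 kcal/mol: the value at ωB97M-V/def2-TZVP, to the tenth.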